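What can be read off the drawing alone? The step is `C=[C:7]([CH:6]=O)[C:4](C)=[C:8](C)C>>C=[C:7]=[C:4](C)[C:8](C)(C)[CH:6]=O`. On the reactant side, C7 carries a methylene end, the formyl group and C4. The formyl carbon is C6, and a single bond ties it to C7. C4 stands next to C7, bears one methyl group and is double-bonded to C8. C8 bears two methyl groups, and in the reactant nothing links it to C6.

Which bonds have to change? C8-C6 forms and C7-C6 breaks, so the formyl carbon moves from C7 to C8. C4-C8 drops to a single bond and C4-C7 rises to a double bond. The drawn product is therefore an allene running from the methylene end through C7 to C4, and C8 now carries the formyl group beside its two methyl groups. At the transition state the reacting atoms C6, C7, C4 and C8 form a ring of four atoms.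

What has to be known about such a shift? Four things: how many stages it passes through, how the two bonds to C6 are timed, where the transition state lies and what its height is. A forecast from the structures alone came first. The forecaster reasoned that the shift would be one continuous migration through one transition state, with no intermediate. From the structures the product should lie above the reactant, since the aldehyde would forfeit its conjugation with the diene and an allene would have to be built. The forecaster concluded that the transition state would be late, with the uphill product as its reason. The forecaster argued that C7-C6 would loosen first, and that C8-C6 would lag because C8 would have to pyramidalize before bonding. The forecaster expected the barrier to be raised by the lost conjugation, the forbidden character of the shift and the uphill allene.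

What must be fixed before any number is read? Energies are given in electronic energy at B3LYP-D3(BJ)/def2-SVP in the gas phase, unless something else is named, and a barrier is counted from the minimum at the reactant end of the path. By bond order is meant the Wiberg bond order in the IAO basis, by charge the IAO charge.

Where do C7 and C8 stand relative to C6 at the start of the stretch? At 1% of the stretch of the path in which the bonds change the electronic energy at B3LYP-D3(BJ)/def2-SVP in the gas phase is 22.4 kcal/mol above the minimum at the reactant end of the path, with C8-C6 at 2.73 Å (bond order 0.04), C7-C6 at 1.52 Å (0.95).

The next thing to locate is the saddle point. Where along the stretch does it lie? The transition state lies at 65% of the stretch of the path in which the bonds change. The blind forecast that the transition state would be late does not hold: judged by how far the bond changes have come, the transition state is central.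

How high is that saddle point, and does the answer depend on the method? The saddle point comes out with a barrier of 63.9 kcal/mol in electronic energy above the minimum at the reactant end of the path at B3LYP-D3(BJ)/def2-SVP in the gas phase. Right beside it comes a barrier of 63.1 kcal/mol in electronic energy above the minimum at the reactant end of the path at ωB97M-V/def2-TZVP//B3LYP-D3(BJ)/def2-SVP in the gas phase. On the height of the climb, the blind forecast of 44.0 kcal/mol for the barrier in electronic energy above the minimum at the reactant end of the path at B3LYP-D3(BJ)/def2-SVP in the gas phase was 19.9 kcal/mol too low.

How many stages does the path pass through? The blind forecast that the path would run in one stage holds: the path has a single stage.

That leaves the timing, and a sceptic wants it bond by bond. Where along the stretch does each of the two bonds to C6 reach the midpoint of its change? C8-C6 is half changed at 64% of the stretch of the path in which the bonds change, and C7-C6 is half changed at 64% of that stretch. And at the saddle point itself? C7-C6 and C8-C6 are about equally far along at the transition state. Turning to the sequence, the blind forecast that C7-C6 would change before C8-C6 along the path does not hold: along the path C7-C6 and C8-C6 change together.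

What is left to inspect is the pair of bonds to C6 at the close of the stretch. How do they stand there? At 99% of the stretch of the path in which the bonds change the electronic energy at B3LYP-D3(BJ)/def2-SVP in the gas phase is 31.6 kcal/mol above the minimum at the reactant end of the path, with C8-C6 at 1.58 Å (bond order 0.89), C7-C6 at 2.39 Å (0.08).

At 99% of that stretch the path is not yet at its end: the energy there lies 17.9 kcal/mol above the minimum at the product end of the path. The calculation finds a reaction energy in electronic energy between the minima at the two ends of the path at B3LYP-D3(BJ)/def2-SVP in the gas phase that comes to 13.7 kcal/mol.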